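I start with the two molecules as drawn. In `[H]/[N:9]=[C:5](\C)N(C)O`, C5 is doubly bonded to N9. C5 also carries a methyl group and a nitrogen that bears a methyl group and a hydroxyl group. N9 carries one hydrogen. In `O[CH2:7][CH3:1]`, C7 carries the hydroxyl group and H7, and the neighbouring carbon C1 is a methyl carbon that holds H1.

The reaction as drawn is `[H]/[N:9]=[C:5](\C)N(C)O.O[CH2:7][CH3:1]>>O[CH:7]=[CH2:1].CN(O)[CH:5](C)[NH2:9]`. I read off the changes. H7-C5 forms. H1-N9 forms. C7-H7 breaks. C1-H1 breaks. C7-C1 rises to a double bond. C5-N9 drops to a single bond. On the product side, `[CH2:1]=[CH:7]O` keeps the hydroxyl group on C7. In `C[CH:5]([NH2:9])N(C)O`, C5 holds the former H7 beside its methyl group, and N9 is an amino nitrogen with two hydrogens.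

At the saddle point the reacting atoms form a ring of six atoms. I take that saddle point and the minima on both sides as optimised at B3LYP-D3(BJ)/def2-SVP. Every other level is a single point on those geometries.

What is open? How high is the barrier at the geometry's own level? What does each other level give? How far does each number lie from the first one?

I fix the counting now: barriers are counted from the separated molecules; unless something else is named they are given in electronic energy, in the gas phase, at B3LYP-D3(BJ)/def2-SVP. I begin with the geometry's own level. The calculation gives a barrier in electronic energy above the separated molecules at B3LYP-D3(BJ)/def2-SVP in the gas phase that comes to 50.5 kcal/mol. For the two sides I note a reaction energy of 13.2 kcal/mol in electronic energy between the separate, relaxed molecules of the two sides at B3LYP-D3(BJ)/def2-SVP in the gas phase.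

I keep the basis set and turn to B3LYP/def2-SVP. Here I find a barrier in electronic energy above the separated molecules at B3LYP/def2-SVP//B3LYP-D3(BJ)/def2-SVP in the gas phase that comes to 57.1 kcal/mol. Between the two sides stands a reaction energy of 13.6 kcal/mol in electronic energy between the separate, relaxed molecules of the two sides at B3LYP/def2-SVP//B3LYP-D3(BJ)/def2-SVP in the gas phase. How large is the shift? Set against B3LYP-D3(BJ)/def2-SVP, B3LYP/def2-SVP//B3LYP-D3(BJ)/def2-SVP raises the barrier, counted from the separated molecules, by 6.6 kcal/mol, both in electronic energy in the gas phase.

Now I change the functional and the basis set at once and take ωB97M-V/def2-TZVP. On those same geometries I get a barrier in electronic energy above the separated molecules at ωB97M-V/def2-TZVP//B3LYP-D3(BJ)/def2-SVP in the gas phase that comes to 60.0 kcal/mol. For the two sides I write down a reaction energy of 11.1 kcal/mol in electronic energy between the separate, relaxed molecules of the two sides at ωB97M-V/def2-TZVP//B3LYP-D3(BJ)/def2-SVP in the gas phase. And the shift for this pair of levels? Set against B3LYP-D3(BJ)/def2-SVP, ωB97M-V/def2-TZVP//B3LYP-D3(BJ)/def2-SVP raises the barrier, counted from the separated molecules, by 9.5 kcal/mol, both in electronic energy in the gas phase.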